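Which bonds change in the step `c1c(C2CC2)[cH:1][cH:10][cH:2][c:6]1[O:8][CH2:5][CH:7]=[CH2:11]>>C1=C(C2CC2)[CH:1]=[CH:10][C@H:2]([CH2:11][CH:7]=[CH2:5])[C:6]1=[O:8]`, and how high is its barrier?

Start with the reactant, `[CH2:11]=[CH:7][CH2:5][O:8][c:6]1[cH:2][cH:10][cH:1]c(C2CC2)c1`. Oxygen O8 sits on the ring carbon C6 and carries an allyl chain: C5 is the methylene group on the oxygen, C7 the middle carbon, C11 the terminal carbon of the chain's double bond. Next to C6 stands C2, a ring carbon that bears a hydrogen, and the ring continues from C2 through C10 to C1. The cyclopropyl group sits on the ring carbon beyond C1, para to C2 and meta to C6.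

Going along the atoms C2, C6, O8, C5, C7 and C11 gives a chain of six, and the product, `[CH2:5]=[CH:7][CH2:11][C@H:2]1[CH:10]=[CH:1]C(C2CC2)=C[C:6]1=[O:8]`, joins its two ends. The step is a Claisen rearrangement. C2-C11 forms and O8-C5 breaks, so the allyl chain leaves the oxygen and stands on C2, attached through C11, with C5 as its new methylene end. Within the chain, C5-C7 rises to a double bond and C7-C11 drops to a single bond. In the ring, C6-O8 rises to a double bond and C6 becomes a ketone carbon, C2-C6 drops to a single bond, C2-C10 drops to a single bond, and C10-C1 rises to a double bond. C2 now bears a hydrogen and the allyl chain, four single bonds in all, and the six-membered ring as drawn is a cyclohexadienone with the ketone at C6. The remaining ring double bond joins the cyclopropyl-bearing carbon to the other neighbour of C6, and the cyclopropyl ring stands unchanged. At the saddle point, six of the eight labelled atoms, C2, C6, O8, C5, C7 and C11, form a ring in a chair shape, and C2-C10 and C10-C1 lie outside it.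

Each number in a solvent rests on single points at the gas-phase geometries, in electronic energy at B3LYP-D3(BJ)/def2-SVP, and is set against the gas phase; the barrier is counted from the minimum at the reactant end of the path; up to 0.5 kcal/mol counts as about the same. For this rearrangement the calculation finds a barrier of 33.5 kcal/mol in the gas phase. In the conductor-like model acetonitrile lowers the barrier by 1.7 kcal/mol and toluene lowers it by 0.9 kcal/mol. In SMD acetonitrile lowers the barrier by 1.1 kcal/mol and toluene lowers it by 0.6 kcal/mol. Between the conductor-like model and SMD the barrier differs most for acetonitrile: by 0.6 kcal/mol, SMD's being the higher. The charges are IAO charges. In the drawn structures the labelled atoms are the ring carbons C1, C2, C6 and C10, the ether oxygen O8 and the allyl carbons C5, C7 and C11, and the bonds that change at them are C2-C11, O8-C5, C6-O8, C5-C7, C2-C6, C7-C11, C2-C10 and C10-C1. The labelled atoms bear 0.21 e more charge, whatever its sign, at the transition state than at the reactant end of the path. In every 100 steps computed alike whose labelled atoms bear over 0.10 e more charge, signs aside, at the transition state, acetonitrile in the conductor-like model lowers the barrier in 71, raises it in 9 and leaves it about the same in 20: this step belongs to the 71 with the lower barrier; in SMD acetonitrile lowers this step's barrier.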